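`COC(OC)[CH2:4][CH2:2][S@+:8](C)[CH2-:7]`

Notes to self, sulfur elimination. Start with what sits around the reacting atoms. S8 carries the formal plus charge and has three carbons on it: a methyl group, the methylene C7 with the formal minus charge, and the chain carbon C2. Next along the chain comes C4, which holds H4 and a carbon bearing two methoxy groups. Drawn out, the step is `COC(OC)[CH2:4][CH2:2][S@+:8](C)[CH2-:7]>>C[S:8][CH3:7].COC(OC)[CH:4]=[CH2:2]`. As drawn, from left to right, this step is an alpha',beta elimination of a free sulfonium ylide over five centres, the ylide carbon taking the beta hydrogen, giving an alkene and a sulfide.

Reading the two sides against each other: H4-C7 forms, while H4-C4 and C2-S8 break. C4-C2 rises to a double bond. C7 ends up as the second methyl group on sulfur, and both products are neutral as drawn. The two methoxy groups and the methyl group on S8 keep all their bonds.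

Open questions for this saddle point. How high is it? How far does that figure move when only the level changes and the geometries stay put? And where does the path end?

Convention, for my own sake: barriers are counted from the reactant at its lowest located minimum; unless something else is named they are given in electronic energy, in the gas phase, at ωB97M-V/def2-TZVP//B3LYP-D3(BJ)/def2-SVP. For this saddle point the calculation arrives at a barrier of 19.7 kcal/mol in electronic energy above the reactant at its lowest located minimum at ωB97M-V/def2-TZVP//B3LYP-D3(BJ)/def2-SVP in the gas phase.

Now the level of theory, on unchanged structures. Side by side, the barrier in electronic energy above the reactant at its lowest located minimum in the gas phase, always with the saddle point and the minima on both sides as optimised at B3LYP-D3(BJ)/def2-SVP, comes to 10.9 kcal/mol at B3LYP-D3(BJ)/def2-SVP, 11.3 kcal/mol at B3LYP/6-31G(d), 11.4 kcal/mol at B3LYP-D3(BJ)/6-31G(d), 15.6 kcal/mol at ωB97X-D/6-311+G(d,p) and 19.7 kcal/mol at ωB97M-V/def2-TZVP.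

Each entry can also be set against the level that supplied the geometries. The first comparison: in electronic energy in the gas phase, the change from B3LYP-D3(BJ)/def2-SVP to B3LYP/6-31G(d)//B3LYP-D3(BJ)/def2-SVP moves the barrier, counted from the reactant at its lowest located minimum, by 0.4 kcal/mol, which counts as about the same. The second uses the same reference: in electronic energy in the gas phase, the change from B3LYP-D3(BJ)/def2-SVP to B3LYP-D3(BJ)/6-31G(d)//B3LYP-D3(BJ)/def2-SVP moves the barrier, counted from the reactant at its lowest located minimum, by 0.5 kcal/mol, which counts as about the same. The third one again starts from there: in electronic energy in the gas phase, the change from B3LYP-D3(BJ)/def2-SVP to ωB97X-D/6-311+G(d,p)//B3LYP-D3(BJ)/def2-SVP raises the barrier, counted from the reactant at its lowest located minimum, by 4.7 kcal/mol.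

That leaves the far end of the path, with the sulfide and the alkene as separate products. The step shows a -34.6 kcal/mol reaction energy in electronic energy between the minima at the two ends of the path at B3LYP-D3(BJ)/def2-SVP in the gas phase. The step shows a -29.0 kcal/mol reaction energy in electronic energy between the minima at the two ends of the path at ωB97M-V/def2-TZVP//B3LYP-D3(BJ)/def2-SVP in the gas phase.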